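On seeing `N[CH:9]([C:6](=O)O)[CH2:5][OH:4]` and its two products, `N[CH:9]=[CH2:5]` and `O=[C:6](O)[OH:4]`, the forecaster pictured the hydroxyl oxygen sliding across the skeleton from the methylene carbon to the carboxyl carbon. The drawn structures say what must happen. C6-O4 forms. C9-C6 breaks. C5-O4 breaks. C9-C5 rises to a double bond. The reacting atoms O4, C5, C9 and C6 close a ring of four atoms at the saddle point.

How costly should such a ring be? The forecaster reasoned that orbital overlap through so compact a ring would be poor. It also reasoned that a strong carbon-carbon bond should have to be given up before the new carbon-oxygen bond and the new double bond could repay it. The forecaster thought the carboxyl carbon would take up the incoming oxygen readily, and it thought the amino group on the neighbouring carbon would ease the cost somewhat. Even so, the forecaster concluded that the barrier should be of the kind it associated with forbidden four-centre rearrangements of neutral molecules.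

What would the two bonds to oxygen look like at the top? The forecaster expected both to be long and close to equal. It expected the breaking bond to be the longer of the two, since it thought that cleavage would run somewhat ahead of formation in a migration like this one.

Where on the path should the saddle point sit? The forecaster judged that bond making and bond breaking would be roughly in balance, so that the transition state should be central.

Now the calculation, beginning with the geometry of the new bond to oxygen. The optimised saddle point has C6-O4 measuring 1.56 Å at the transition state, on the way to C6-O4 measuring 1.32 Å at the product end of the path. For this distance, the blind forecast of 1.95 Å for C6-O4 at the transition state is 0.39 Å longer than the calculated value.

The bond that the oxygen leaves comes next. It starts from C5-O4 measuring 1.41 Å at the reactant end of the path, and the saddle point shows C5-O4 measuring 1.95 Å at the transition state. The forecast of 2.05 Å for C5-O4 is 0.10 Å longer than the calculated value and counts as a hit.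

The third bond of the ring is the carbon-carbon bond to the carboxyl group. The computed structures show C9-C6 measuring 1.53 Å at the reactant end of the path and C9-C6 measuring 1.84 Å at the transition state. The saddle point carries a single imaginary frequency of 738i cm-1, and C9-C6 makes up 45% of the stretching of the three forming and breaking bonds in the imaginary mode.

How high is the top of the path? A word on conventions is needed here: what follows is electronic energy at B3LYP-D3(BJ)/def2-SVP in the gas phase wherever nothing else is named, with each barrier counted from the minimum at the reactant end of the path. The climb from the amino acid to the four-membered ring comes out as a barrier of 73.6 kcal/mol in electronic energy above the minimum at the reactant end of the path at B3LYP-D3(BJ)/def2-SVP in the gas phase. On the height, the blind forecast of 68.0 kcal/mol for the barrier in electronic energy above the minimum at the reactant end of the path at B3LYP-D3(BJ)/def2-SVP in the gas phase lies 5.6 kcal/mol under the calculated value.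

How far has each bond come at that point? One definition is due: by bond order is meant the Wiberg bond order in the IAO basis, by charge the IAO charge. In these terms, C6-O4 has made 60% of its change in bond order at the transition state, and C5-O4 has made 63% of its change in bond order. For the carbon-carbon bond, C9-C6 has made 45% of its change in bond order. Across the ring, on average the three forming and breaking bonds stand at 56% of their change in bond order. Regarding the place of the saddle point on the path, the blind forecast that the transition state would be central holds: the transition state is central.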